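`C1CC1[N+:7](=[CH2:3])[O-:8].C/[CH:4]=[CH:5]/C=O`

Start with the ring in which the bonds change: at the saddle point the reacting atoms C3, C4, C5, O8 and N7 form a ring of five, and the approach is exo, with the aldehyde partner s-cis. Where do these atoms come from? Three of them, C3, N7 and O8, belong to `C1CC1[N+:7](=[CH2:3])[O-:8]`, where N7 carries a cyclopropyl group and a formal positive charge, and O8 a formal negative charge. The other two, C4 and C5, are the ends of the carbon-carbon double bond in `C/[CH:4]=[CH:5]/C=O`; C4 bears the methyl group and C5 the aldehyde group.

What must happen on the way to `C[C@H:4]1[CH2:3][N:7](C2CC2)[O:8][C@@H:5]1C=O`? Two bonds form: C3-C4 is a new bond, and O8-C5 closes the ring. You can also read from the drawings that C3-N7 drops to a single bond, and C4-C5 drops to a single bond as well. The formal charges on N7 and O8 are gone in the product.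

Now the questions you cannot settle by looking. How high is the barrier of this step? And how does the number differ when the energy is taken again at another level on the same optimised structures? Before any energy, fix the convention: the level is B3LYP-D3(BJ)/def2-SVP in the gas phase and the energies are given in electronic energy, unless something else is named; a barrier is counted from the separated molecules.

For the step as optimised, the calculation finds a barrier in electronic energy above the separated molecules at B3LYP-D3(BJ)/def2-SVP in the gas phase that comes to 4.0 kcal/mol. The product side lies at a -25.5 kcal/mol reaction energy in electronic energy between the separate, relaxed molecules of the two sides at B3LYP-D3(BJ)/def2-SVP in the gas phase.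

Take next the level that shares its name with this one apart from the added term. Here you meet a barrier in electronic energy above the separated molecules at B3LYP/def2-SVP//B3LYP-D3(BJ)/def2-SVP in the gas phase that comes to 12.2 kcal/mol. How does that stand against the geometry's own level? Computed, in electronic energy in the gas phase, the change from B3LYP-D3(BJ)/def2-SVP to B3LYP/def2-SVP//B3LYP-D3(BJ)/def2-SVP raises the barrier, counted from the separated molecules, by 8.2 kcal/mol. For the whole step this level has a -18.3 kcal/mol reaction energy in electronic energy between the separate, relaxed molecules of the two sides at B3LYP/def2-SVP//B3LYP-D3(BJ)/def2-SVP in the gas phase.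

One level remains, with a different name altogether. Its single points come out with a barrier in electronic energy above the separated molecules at ωB97X-D/def2-SVP//B3LYP-D3(BJ)/def2-SVP in the gas phase that comes to 5.9 kcal/mol. The same points yield a -33.3 kcal/mol reaction energy in electronic energy between the separate, relaxed molecules of the two sides at ωB97X-D/def2-SVP//B3LYP-D3(BJ)/def2-SVP in the gas phase. And the shift of the barrier? As before, in electronic energy in the gas phase, the change from B3LYP-D3(BJ)/def2-SVP to ωB97X-D/def2-SVP//B3LYP-D3(BJ)/def2-SVP raises the barrier, counted from the separated molecules, by 1.9 kcal/mol.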